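`Cl[C:9]1=[CH:4][CH:6]=[CH:3]C1.C=C[CH:1]=[O:2]`

Let us start with the bonds. C3-C1 forms and C9-O2 forms; these are the two new bonds. Within the ring of `Cl[C:9]1=[CH:4][CH:6]=[CH:3]C1`, C3-C6 drops to a single bond, C4-C9 drops to a single bond, and C6-C4 rises to a double bond. In `C=C[CH:1]=[O:2]`, C1-O2 drops to a single bond. We note what takes part on the aldehyde side: the carbonyl group, C1 and O2, while the vinyl group stays on C1 as a bystander. On the other side, C9 carries the chlorine, and C3 is the other end of the diene, next to the methylene group.

We draw the product, `C=C[C@@H:1]1[C@H:3]2C[C@:9](Cl)([CH:4]=[CH:6]2)[O:2]1`. O2 now bridges C1 and C9, C9 still holds its chlorine, and the double bond that is left sits between C4 and C6. At the saddle point the reacting atoms C1, O2, C9, C4, C6 and C3 form a ring of six atoms, and the shape is endo. The saddle point and the minima on both sides are optimised at B3LYP-D3(BJ)/def2-SVP in the gas phase; the two further levels are single points on those geometries.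

Now the questions we put on the board. How high is the barrier of this step? By how much does the number differ when we change the level? And which way does each change go?

We need a convention before any energy: energies are given in electronic energy at B3LYP-D3(BJ)/def2-SVP in the gas phase, unless something else is named, and a barrier is counted from the separated molecules.

We take the shifts before the barriers themselves, one level after another. For the M06-2X single point, in electronic energy in the gas phase, the change from B3LYP-D3(BJ)/def2-SVP to M06-2X/6-311+G(d,p)//B3LYP-D3(BJ)/def2-SVP raises the barrier, counted from the separated molecules, by 2.1 kcal/mol. For the ωB97X-D single point, in electronic energy in the gas phase, the change from B3LYP-D3(BJ)/def2-SVP to ωB97X-D/6-311+G(d,p)//B3LYP-D3(BJ)/def2-SVP raises the barrier, counted from the separated molecules, by 4.2 kcal/mol.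

Then the barriers, in the same order of levels. The geometry's own level gives a barrier of 18.6 kcal/mol in electronic energy above the separated molecules at B3LYP-D3(BJ)/def2-SVP in the gas phase. Next we write down a barrier of 20.7 kcal/mol in electronic energy above the separated molecules at M06-2X/6-311+G(d,p)//B3LYP-D3(BJ)/def2-SVP in the gas phase. The third entry on our board is a barrier of 22.9 kcal/mol in electronic energy above the separated molecules at ωB97X-D/6-311+G(d,p)//B3LYP-D3(BJ)/def2-SVP in the gas phase.

What does the step give back once both bonds are closed? Here too we go through the levels in turn. We begin with a reaction energy of -6.5 kcal/mol in electronic energy between the separate, relaxed molecules of the two sides at B3LYP-D3(BJ)/def2-SVP in the gas phase. Beside it we set a reaction energy of -10.3 kcal/mol in electronic energy between the separate, relaxed molecules of the two sides at M06-2X/6-311+G(d,p)//B3LYP-D3(BJ)/def2-SVP in the gas phase. The line closes with a reaction energy of -7.5 kcal/mol in electronic energy between the separate, relaxed molecules of the two sides at ωB97X-D/6-311+G(d,p)//B3LYP-D3(BJ)/def2-SVP in the gas phase.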